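Read this reaction for the groups on and next to its reacting atoms: `O[CH:7]=[CH2:1].C=[CH:5][C:4](=O)CN>>C=[CH:5][CH:7](O)[CH2:1][C:4](=O)CN`. What changes in this step is this: two carbon-carbon bonds form, a carbon-carbon bond breaks and a carbon-carbon double bond becomes a single bond; the class of this step holds steps that start from two molecules, taken from a public data set and computed anew, that share one pattern of such changes with it. Membership goes by the changing bonds and by which of them share an atom, not by what else the molecules bear; the largest member has 10 non-hydrogen atoms.

What do you find at C7? A hydroxyl group and one hydrogen, and C7 is double-bonded to C1, a methylene end: this molecule is vinyl alcohol. And the other molecule? C4 is a carbonyl carbon, and it carries an aminomethyl group, which ends in a primary amine. On its remaining side stands C5, the inner carbon of a vinyl group: C5 bears one hydrogen and a double bond to a terminal methylene. This molecule is a vinyl ketone with the aminomethyl group on its carbonyl carbon.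

Which four carbons react? C1, C4, C5 and C7. Which bonds change? C4-C5, the single bond between the carbonyl carbon and the vinyl group, breaks. C7-C5 forms, and C1-C4 forms. C7-C1 drops to a single bond. At the saddle point, C1, C4, C5 and C7 form a ring of four atoms.

What is new in the product? The vinyl group is now bonded to C7, which also bears the hydroxyl group and a hydrogen, and C1 is a methylene joining C7 to the carbonyl carbon C4.

In this class two molecules meet at the saddle point; its barriers here are measured from the separated molecules, at B3LYP-D3(BJ)/def2-SVP, gas phase, on that level's own geometries and harmonic frequencies. At absolute zero the vibrations still hold energy, the zero-point energy; its change up to the saddle point corrects the electronic barrier. For this step the calculation gives 55.5 kcal/mol in electronic energy and 56.7 kcal/mol with zero-point energy: its correction is +1.2 kcal/mol. Counted over 186 of the class's steps, the correction has a median of +0.9 kcal/mol; the middle four fifths reach from +0.1 kcal/mol to +1.5 kcal/mol; the step told here lies inside that range. A margin of 0.8 kcal/mol around the electronic barrier plus 0.9 kcal/mol took in at least four in five of these steps: keep it for a further step. This step's own sum, 56.4 kcal/mol, misses the computed 56.7 kcal/mol by 0.3 kcal/mol: inside the margin.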